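What is the barrier of the step `CC(C)/[CH:2]=[S+:5]/[O-:6].C[C:8](C(=O)C(F)(F)F)=[CH2:9]>>CC(C)[C@H:2]1[S:5][O:6][C@:8](C)(C(=O)C(F)(F)F)[CH2:9]1` in each of two kinds of calculation on one set of geometries, and what allowance does a next step of its class need?

The sulfine `CC(C)/[CH:2]=[S+:5]/[O-:6]` has an isopropyl group and one hydrogen on C2, and C2 is doubly bonded to S5. S5 carries the formal positive charge, and its neighbour O6 carries the formal negative charge. The alkene `C[C:8](C(=O)C(F)(F)F)=[CH2:9]` has a methylene end, C9, with two hydrogens. Its other alkene carbon, C8, carries a methyl group and a trifluoroacetyl group, whose carbonyl carbon is bonded directly to C8. As drawn, from left to right, this step is a 1,3-dipolar cycloaddition of a sulfine (a thiocarbonyl oxide) to an alkene.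

Five atoms take part: C2, S5 and O6 of the sulfine, and C8 and C9 of the alkene. Two bonds form between the two molecules. C2-C9 forms and joins the sulfine carbon to the methylene end of the alkene. O6-C8 forms and joins the sulfine oxygen to the alkene carbon that holds the methyl and trifluoroacetyl groups. C2-S5 drops to a single bond, and C9-C8 drops to a single bond. The product `CC(C)[C@@H:2]1[CH2:9][C@@:8](C)(C(=O)C(F)(F)F)[O:6][S:5]1` has a new saturated ring of five atoms, and its sulfur and oxygen bear no formal charge. Its ring carbon C2 keeps the isopropyl group and its hydrogen, and its ring carbon C8 keeps the methyl and trifluoroacetyl groups, so each of the two is a stereocentre as drawn. In the calculation the transition state of this step is exo, with the trifluoroacetyl carbonyl group s-trans to the reacting C9-C8 double bond, and at that saddle point the reacting atoms form a ring of five atoms.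

Gas phase, electronic energies, barriers from the complex of the two partners; the geometries come from B3LYP-D3(BJ)/def2-SVP. From the separated molecules this step's barrier at B3LYP-D3(BJ)/def2-SVP reads 1.9 kcal/mol; they first bind to a complex 9.4 kcal/mol below them, and from that complex the barriers here are counted. The depth of the complex is no sharp number here: in a double-zeta basis close partners borrow each other's basis functions, and that lowers both the complex and the transition state by a few kcal/mol against the separated molecules. This step's barrier reads 11.3 kcal/mol at B3LYP-D3(BJ)/def2-SVP and 19.6 kcal/mol at ωB97M-V/def2-TZVP, a move by +8.3 kcal/mol. Its class, 450 steps computed alike, has a median of +8.0 kcal/mol for that change, with eight of ten from +7.0 kcal/mol to +8.9 kcal/mol: this step lies inside that span. Add the class's median to a barrier at B3LYP-D3(BJ)/def2-SVP: in eight of ten or more of these steps the sum lay within 1.0 kcal/mol of the barrier at ωB97M-V/def2-TZVP; on a next step of the class allow for as much. This step's own sum, 19.3 kcal/mol, misses its barrier at ωB97M-V/def2-TZVP by 0.3 kcal/mol: within the allowance; without the median added the miss is 8.3 kcal/mol; this step is one of the 450 steps counted.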